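The groups on and next to the reacting atoms can be read off the step as drawn: `C[C:1](O)([NH:6]O)[CH2:5][OH:2]>>C[C:1](O)([OH:2])[CH2:5][NH:6]O`. A carbon-nitrogen bond forms, a carbon-oxygen bond forms, a carbon-nitrogen bond breaks and a carbon-oxygen bond breaks: this step and the other members of its class, steps that start from one molecule, taken from two public data sets and computed anew, share this pattern of bonds. The class takes in which changing bonds share an atom and leaves out all else in a structure; in size the members go up to 10 non-hydrogen atoms. The reactant, `C[C:1](O)([CH2:5][OH:2])[NH:6]O`, is an open chain of three carbons with C1 in the middle. C1 carries four groups: a methyl group, a hydroxyl group, the methylene carbon C5 and the nitrogen N6. N6 bears one hydrogen and a hydroxyl group of its own, and it is bonded to no carbon other than C1. C5, the neighbour of C1, carries two hydrogens and the hydroxyl oxygen O2. No atom on either side carries a formal charge. The step exchanges N6 and O2 between the two neighbouring carbons. C1-N6 breaks and C5-O2 breaks; C5-N6 forms and C1-O2 forms. At the saddle point the reacting atoms form a ring of four atoms, running C1, N6, C5, O2. The product, `C[C:1](O)([OH:2])[CH2:5][NH:6]O`, has two new bonds: C1 now bears two hydroxyl groups, one of them through O2, and C5 now bears N6. Barriers from the minimum at the reactant end of the path, in electronic energy, in the gas phase, on geometries optimised at B3LYP-D3(BJ)/def2-SVP. From B3LYP-D3(BJ)/def2-SVP to ωB97M-V/def2-TZVP this step's barrier goes from 87.1 kcal/mol to 92.7 kcal/mol: by +5.6 kcal/mol. That move has a median of +1.4 kcal/mol in its class (107 steps computed alike) and runs from -1.9 kcal/mol to +6.9 kcal/mol in eight of ten: this step lies inside that span. A median move of +1.4 kcal/mol is less than the scatter around it: the allowance counts for more than the median; the barrier at ωB97M-V/def2-TZVP of a next step computed alike is estimated by its barrier at B3LYP-D3(BJ)/def2-SVP with the class's median added, give or take 5.5 kcal/mol: eight of ten or more of the counted steps lay inside. Taken as it is, this step's barrier at B3LYP-D3(BJ)/def2-SVP misses the one at ωB97M-V/def2-TZVP by 5.6 kcal/mol; with the median added the sum reads 88.5 kcal/mol and misses by 4.2 kcal/mol: within the allowance. This step belongs to the 107 steps counted.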